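Two dienes meet the same partner, `C[N:4]=[O:2]`. The acetoxy member brings `[CH2:6]=[CH:9][C:5](=[CH2:1])OC(C)=O` and the methoxy member brings `[CH2:6]=[CH:9][C:5](=[CH2:1])OC`. The one difference is the group on C5. C5 gains no new bond of its own, but it stands next to C1, the methylene end that bonds to N4. At the far end of the diene, C6 bonds to O2. C1-N4 and C6-O2 form, so a six-membered ring closes. C1-C5, C9-C6 and N4-O2 each drop to a single bond, and C5-C9 rises to a double bond. The group thus ends up on the double bond of the ring, as in `CC(=O)OC1=CCON(C)C1` and `COC1=CCON(C)C1`.

What should the group do? The forecaster reasoned that the partner would draw electron density from the diene and that a richer diene would have a lower barrier. It reasoned that the acetoxy oxygen shares its lone pair with the ester carbonyl and would be a much weaker donor. The methoxy oxygen was expected to donate fully and to raise the diene's highest occupied orbital. The forecaster expected the methoxy member to have the lower barrier, by a gap that would reflect the difference in donor strength.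

How high are the two barriers? Barriers are counted from the separated molecules; unless something else is named they are given in electronic energy, in the gas phase, at ωB97M-V/def2-TZVP//B3LYP-D3(BJ)/def2-SVP. The blind forecast that the methoxy member would have the lower barrier does not hold: the barrier in electronic energy above the separated molecules at ωB97M-V/def2-TZVP//B3LYP-D3(BJ)/def2-SVP in the gas phase for the acetoxy member, 12.1 kcal/mol, is lower than that for the methoxy member, 15.1 kcal/mol. On the size of the gap, the blind forecast of 3.0 kcal/mol for the gap by which the methoxy member would lie below the other, both barriers taken in electronic energy above the separated molecules at ωB97M-V/def2-TZVP//B3LYP-D3(BJ)/def2-SVP in the gas phase, came out 6.0 kcal/mol too large. With the acetoxy group on C5, the barrier in electronic energy above the separated molecules at ωB97M-V/def2-TZVP//B3LYP-D3(BJ)/def2-SVP in the gas phase of the acetoxy member lies 3.0 kcal/mol below that of the methoxy member.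

What do the two transition states look like? By bond order is meant the Wiberg bond order in the IAO basis, by charge the IAO charge, at B3LYP-D3(BJ)/def2-SVP. The group stands on C5. The new bond at the neighbouring carbon is C1-N4, and that is the bond to ask about next. The share of its change in bond order that C1-N4 has made at the transition state of the methoxy member, 49%, is larger than that at the transition state of the acetoxy member, 43%.

Each member's two new bonds can now be set against each other. At the transition state of the methoxy member, C1-N4 is further along than C6-O2, and C1-N4 is further along than C6-O2 at the transition state of the acetoxy member. The transition state is early in both members.

The bond at the far end, C6-O2, comes next, along with the charges on C6 and N4. The two members are about the same in the share of its change in bond order that C6-O2 has made, the charge on C6 and the charge on N4, all at the transition state.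

Two charges on reacting atoms are still open, those on C1 and O2. The charge on C1 at the transition state of the acetoxy member, -0.22 e, is more positive than that at the transition state of the methoxy member, -0.26 e, and the charge on O2 at the transition state of the acetoxy member, -0.32 e, is more positive than that at the transition state of the methoxy member, -0.36 e.

Where does the step end? The reaction energy in electronic energy between the separate, relaxed molecules of the two sides at ωB97M-V/def2-TZVP//B3LYP-D3(BJ)/def2-SVP in the gas phase for the methoxy member, -35.2 kcal/mol, is lower than that for the acetoxy member, -34.1 kcal/mol.

A second pair of barriers stands beside the first: the barrier in electronic energy above the separated molecules at B3LYP-D3(BJ)/def2-SVP in the gas phase for the acetoxy member, 3.3 kcal/mol, is lower than that for the methoxy member, 5.0 kcal/mol.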